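Read the drawing and trust the labels: `Fc1cccc([N:4]=[N+:5]=[N-:9])c1.CO/[CH:6]=[CH:2]/C#N>>CO[C@H:6]1[N:9]=[N:5][N:4](c2cccc(F)c2)[C@@H:2]1C#N`. Start with what hangs on each reacting atom. N4 is the azide nitrogen that carries the benzene ring, and that ring has a fluorine on it. N5, in the middle of the chain, has a formal plus charge and carries no group. N9, at the open end of the chain, has a formal minus charge and likewise carries no group. On the alkene, C6 carries a methoxy group and a hydrogen, while C2 carries a cyano group and a hydrogen.

The step drawn here, read from left to right, is a 1,3-dipolar cycloaddition of an azide to an alkene.

The labels fix the pairing: N4 goes to C2, the carbon with the cyano group, and N9 goes to C6, the carbon with the methoxy group. Two bonds form, N4-C2 and N9-C6. C2-C6 drops to a single bond, and N4-N5 drops to a single bond as well. The product holds a ring of five atoms. Walk round it and check: C6, N9, N5, N4, C2, and back to C6. Check the pairing again in the labelled product: C2 is bonded to N4 and to C6, and C6 is bonded to N9 and to the methoxy oxygen. The methoxy group stays on C6, the cyano group on C2, and the benzene ring on N4.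

The path between the two sides has to come from the calculation, and so do its energies. The setting, unless another is named: electronic energy, B3LYP-D3(BJ)/def2-SVP, the gas phase, with a barrier measured from the complex of the two partners. The bond orders are of Wiberg's kind, in the IAO basis.

Take the two pairs of atoms that must meet. How far does N4 stand from C2, and N9 from C6? 4% of the way along the stretch of the path in which the bonds change, the electronic energy at B3LYP-D3(BJ)/def2-SVP in the gas phase lies 12.4 kcal/mol above the complex of the two partners; N4-C2 measures 2.50 Å (bond order 0.05), N9-C6 measures 2.51 Å (0.06).

Where does the transition state lie? The transition state is reached at 48% of the stretch of the path in which the bonds change. Judged by how far the bond changes have come at the transition state, 40% on average (under 40% early, over 60% late), the transition state is central; the per cent of the stretch says where it lies on the way, which is another measure. Along the path the bonds change in one stage.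

How high is the transition state? The calculation finds a barrier that comes to 25.1 kcal/mol in electronic energy above the complex of the two partners at B3LYP-D3(BJ)/def2-SVP in the gas phase. Beside it stands a barrier that comes to 29.0 kcal/mol in electronic energy above the complex of the two partners at ωB97M-V/def2-TZVP//B3LYP-D3(BJ)/def2-SVP in the gas phase.

And N4-C2 and N9-C6 around there: how long are they, and what bond order do they carry? 49% of the way along the stretch of the path in which the bonds change, the electronic energy at B3LYP-D3(BJ)/def2-SVP in the gas phase lies 25.2 kcal/mol above the complex of the two partners; N4-C2 measures 2.09 Å (bond order 0.37), N9-C6 measures 2.02 Å (0.44).

The path goes on beyond the point at 49% of that stretch: the energy there is still 36.4 kcal/mol above the minimum at the product end of the path. Computed for the whole step is a reaction energy that comes to -11.2 kcal/mol in electronic energy between the minima at the two ends of the path at B3LYP-D3(BJ)/def2-SVP in the gas phase.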